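`N#Cc1cccc([C@:9]2(c3ccccc3)[CH2:1][C:7](=O)[O:3]2)c1>>N#Cc1cccc([C:9](c2ccccc2)=[CH2:1])c1.O=[C:7]=[O:3]`

`O=[C:7]1[CH2:1][C@:9](c2ccccc2)(c2ccccc2F)[O:3]1>>O=[C:7]=[O:3].Fc1ccccc1[C:9](c1ccccc1)=[CH2:1]`

The two reactions shown share their class: either one, taken from left to right as drawn, is a loss of carbon dioxide from a beta-lactone ([2+2] cycloreversion to an alkene).

Both reactions have the same frame: one molecule on the left-hand side, built around a four-membered lactone ring, and two molecules on the right-hand side, carbon dioxide and an alkene. Read round the ring, C9 is bonded to C1, C1 to the carbonyl carbon C7, C7 to the ring oxygen O3, and O3 back to C9. C9 carries two aryl groups, and one of them is a plain phenyl in both reactions.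

For the 3-cyanophenyl member and the 2-fluorophenyl member alike, C1-C7 breaks and C9-O3 breaks, and the ring is gone. On the right-hand side, C1-C9 rises to a double bond, with C1 as the methylene end of the alkene. O3-C7 rises to a double bond as well, and C7 and O3 leave as part of carbon dioxide.

The one group that changes is the second aryl group on C9. The 3-cyanophenyl member has a benzene ring with a cyano group there, and the 2-fluorophenyl member a benzene ring with a fluorine. That benzene ring is bonded directly to C9 on both sides: on the left-hand side to the ring carbon holding O3, on the right-hand side to the alkene carbon. The fluorine stands on the ring carbon next to the one bonded to C9. Between the carbon bearing the cyano group and the one bonded to C9 lies one ring carbon.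

Only the medium changes; the reaction energies stay electronic and at B3LYP-D3(BJ)/def2-SVP; the structures of reactants and products were optimised once, in the gas phase, and both media use them; lower means more negative or less positive, and a lower member is named only where the two differ by more than 1.0 kcal/mol; a reaction energy is, for both members, the difference between the separate, relaxed molecules of the two sides, left-hand side subtracted from right-hand side.

In the gas phase the reaction energy of the 3-cyanophenyl member is -12.2 kcal/mol and that of the 2-fluorophenyl member -9.8 kcal/mol; the two differ by 2.4 kcal/mol, with the 3-cyanophenyl member the lower.

The 3-cyanophenyl member's reaction energy in a conductor-like polarizable continuum model of acetonitrile amounts to -9.8 kcal/mol, the 2-fluorophenyl member's to -8.8 kcal/mol: a difference of 1.0 kcal/mol, too close to call.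

The 2-fluorophenyl member's reaction energy less the 3-cyanophenyl member's equals the energy of an exchange on paper, in which the 2-fluorophenyl member's reaction runs forwards and the 3-cyanophenyl member's backwards.

Putting the conductor-like model of acetonitrile in place of the gas phase shifts the 3-cyanophenyl member's reaction energy by +2.4 kcal/mol and the 2-fluorophenyl member's by +1.0 kcal/mol; with its sign, the difference is +2.4 kcal/mol before and +1.0 kcal/mol after the change, 1.4 kcal/mol apart.

From 106 reactions of this class 196 pairs were formed and counted: the median shift of a reaction energy is 2.7 kcal/mol in size, the median change of a difference 0.6 kcal/mol; eight in ten differences change by 1.0 kcal/mol or less; of 140 pairs with a lower member in the gas phase, that member is still the lower in the conductor-like model of acetonitrile in 120, the other one in none, and the call is too close in 20; this pair is part of that count.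

If a further pair from the class is to be judged, take the difference in the conductor-like model of acetonitrile to be its value in the gas phase: within 1.0 kcal/mol of that value eight times out of ten; of the 140 ranked pairs the ranking survives in 120; one reaction energy alone shifts by 2.7 kcal/mol in the median, at least double the 0.6 kcal/mol of a difference; what is measured is the change of medium, not the error of the continuum model.

This pair's own difference changes by 1.4 kcal/mol between the two settings, outside the rule's 1.0 kcal/mol; and a ranking is possible in the gas phase (the 3-cyanophenyl member lower) but not in the conductor-like model of acetonitrile.

How often such an estimate holds was counted on some computed cases of the class; for further cases it may hold less often.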